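The diene `F/[CH:8]=[CH:4]/[CH:9]=[CH2:5]` carries a fluorine on its terminal carbon C8, while the other terminus, C5, is an unsubstituted methylene end. Between them stand C4 and C9, each with one hydrogen. The alkene `N#C/[CH:3]=[CH:2]/C#N` bears one cyano group on C3 and one on C2, and the two groups are drawn trans across the double bond. When the two molecules meet end to end, C5-C3 forms and C8-C2 forms, and a cyclohexene results. Within the ring, C9-C4 rises to a double bond. C5-C9 drops to a single bond, C4-C8 drops to a single bond, and C3-C2 drops to a single bond. In both paths the reacting atoms form a ring of six atoms at the transition state.

The fork lies in the stereochemistry alone. Every bond named above changes in both paths. The fork is drawn at the configuration of C8, the carbon that bears the fluorine. Path 1 leads to `N#C[C@H:2]1[C@H:3](C#N)[CH2:5][CH:9]=[CH:4][C@@H:8]1F` and path 2 leads to `N#C[C@@H:2]1[C@H:8](F)[CH:4]=[CH:9][CH2:5][C@H:3]1C#N`. The two products are diastereomers, set apart by how the fluorine on C8 stands relative to the cyano group on the neighbouring C2.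

From the structures alone, the forecaster reasoned that one cyano group would always be tucked beneath the diene and that the other would be turned outward. It reasoned that the outward substituent on C2 would come close to the fluorine across the forming bond. The forecaster thought that a cyano group in that position would repel the fluorine, and that a cyano group on C2 placed beneath the diene would escape this contact. The forecaster mistakenly judged that this arrangement would belong to path 1, though a cyano group on C2 beneath the diene ends up cis to the fluorine, as in the product of path 2. On that mistaken premise, the forecaster expected that path 1 would have the lower barrier.

A convention for the energies comes in at this point: unless something else is named, an energy here is an electronic energy at ωB97M-V/def2-TZVP on geometries from B3LYP-D3(BJ)/def2-SVP in the gas phase, and a barrier is counted from the separated molecules. On the two barriers, the blind forecast that path 1 would have the lower barrier does not hold: the barrier in electronic energy above the separated molecules at ωB97M-V/def2-TZVP//B3LYP-D3(BJ)/def2-SVP in the gas phase on path 1, 16.4 kcal/mol, and that on path 2, 16.7 kcal/mol, are about the same. Counted as a difference, the barrier in electronic energy above the separated molecules at ωB97M-V/def2-TZVP//B3LYP-D3(BJ)/def2-SVP in the gas phase of path 2 and that of path 1 lie 0.3 kcal/mol apart, which counts as about the same. In the calculation, path 1 and path 2 lie too close to name a winner. On the geometry's own level, the barrier in electronic energy above the separated molecules at B3LYP-D3(BJ)/def2-SVP in the gas phase on path 1, 10.8 kcal/mol, and that on path 2, 11.1 kcal/mol, are about the same. For the product side, the reaction energy in electronic energy between the separate, relaxed molecules of the two sides at ωB97M-V/def2-TZVP//B3LYP-D3(BJ)/def2-SVP in the gas phase on path 1, -46.8 kcal/mol, and that on path 2, -47.4 kcal/mol, are about the same.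

What then sets the two saddle points apart? A second convention is needed for this question: by bond order is meant the Wiberg bond order in the IAO basis, by charge the IAO charge, at B3LYP-D3(BJ)/def2-SVP. As to their place along the reaction, the transition state is early in both paths. Several quantities are shared, for the two paths are about the same in the mean share of their change in bond order that the two forming bonds have made, the charge on C5, the charge on C8, the charge on C3 and the charge on C2, all at the transition state. The remaining quantity is how evenly the six changing bonds move along. Here the computed bond orders show that the synchronicity at the transition state of path 2, 0.96, is larger than that at the transition state of path 1, 0.87. For the two new bonds themselves, at the transition state of path 2, C5-C3 and C8-C2 are about equally far along.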